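`c1cc(O[CH2:1][c:2]2nn[c:10]([n:3]2-[c:8]2[cH:5]ccc[c:4]2[CH3:6])[SH:9])ccc1-c1ccccc1`

The part that moves is the single bond N3-C8, the axis joining a triazole ring to a benzene ring in `c1cc(O[CH2:1][c:2]2nn[c:10]([n:3]2-[c:8]2[cH:5]ccc[c:4]2[CH3:6])[SH:9])ccc1-c1ccccc1`. No bond forms or breaks: this is the passage of two joined aromatic rings through a common plane. On the triazole side N3 sits between C2 and C10, and the ring's remaining nitrogens stand side by side opposite N3. On the benzene side C8 sits between C4 and C5. Behind the energies and structures stands the neural network potential OrbMol v2. Now the neighbours of the axis, the groups that matter here. Next to the axis, C2 bears a methylene carbon, C10 bears a sulfur substituent, C5 bears a hydrogen and C4 bears a methyl group That methylene carbon carries an oxygen, which leads out to a pair of linked benzene rings far from the axis. The sulfur holds its own hydrogen, and H1 belongs to the methylene carbon, H6 to the methyl group.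

Questions before reading anything off. Which atoms face each other when the rings pass through one plane? How far from that plane do the rings sit at each stage? Which contact gets tightest, and on which side? Does the axis stretch on the way up, and does the ring tip away? What does the passage cost, and do the two minima end level?

First, the arrangement. The torsion C10-N3-C8-C4 is 180° at the top. At the top C10 faces C5 and C2 faces C4. At the top the twist about N3-C8 comes to 6°; it is about 75° at the outset and about 80° at the finish.

Then the contacts. Where C10 passes C5, the nearest approach is S9···H5 at 2.16 Å. At the top, where C2 meets C4, H1···H6 is down to 1.96 Å.

Then the bond and the angle beside it. N3-C8 runs from 1.43 Å at the outset to 1.46 Å at the top and to 1.43 Å at the finish. At the outset the angle N3-C8-C5 is 118°, at the top 116°, at the finish 119°.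

Energies come last. Numbers mean gas-phase electronic energy, counted from the starting minimum. The passage carries a barrier of 30.9 kcal/mol. The path was traced from a single starting conformer. The second minimum sits 1.3 kcal/mol above the first, leaving 29.6 kcal/mol for the reverse step. The potential was trained to match ωB97M-V in def2-TZVPD. A note for the margin: all of these numbers belong to one path over one top. Only this passage was computed, not the one that brings C10 past C4.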